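Question: what does the step `Clc1ccccc1[CH2:2][C:7]Cl>>Clc1ccccc1/[CH:2]=[CH:7]/Cl` do at its named atoms, and how does it stand within its class?

C7 in the reactant `Clc1ccccc1[CH2:2][C:7]Cl` is a divalent carbon, and its two neighbours are a chlorine atom and C2. C2 is a methylene carbon that carries two hydrogens, one of them H2, and it joins C7 to a benzene ring. The ring position next to the point of attachment bears a second chlorine.

As drawn, from left to right, this step is a 1,2-shift of hydrogen in a singlet carbene.

The product `Clc1ccccc1/[CH:2]=[CH:7]/Cl` is an isomer of the reactant, neutral as drawn like the reactant, and it is an alkene with one chlorine on C7 and the chlorinated ring on C2. H2 passes from C2 to C7: H2-C7 forms and H2-C2 breaks. The C2-C7 bond, drawn single in the reactant, rises to a double bond. C2 now has three neighbours: the ring, its remaining hydrogen and C7. C7 also has three: the chlorine, the former H2 and C2. The drawing places the chlorine on C7 and the ring on C2 on opposite sides of the new double bond.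

Electronic energies in the gas phase are used throughout; each reaction energy is taken between the reactant and the product, each at its lowest located minimum; one set of geometries, optimised at B3LYP-D3(BJ)/def2-SVP, serves both levels. For this step the calculation gives a reaction energy of -62.5 kcal/mol at B3LYP-D3(BJ)/def2-SVP and of -61.1 kcal/mol at B3LYP-D3(BJ)/def2-TZVP; the shift is +1.4 kcal/mol. Within the class, over 117 counted steps, shifts run from +0.7 kcal/mol to +2.2 kcal/mol in eight cases of ten, with a median of +1.5 kcal/mol; among those counted, this step lies inside that span. For a further step in this class, add 1.5 kcal/mol to the value at B3LYP-D3(BJ)/def2-SVP, and the result estimates that step's reaction energy at B3LYP-D3(BJ)/def2-TZVP, with a margin of 0.8 kcal/mol, that span's farthest reach from its median; the margin tells how well the one level can stand in for the other in this class, not how accurate either is. Applied to this step, the rule turns -62.5 kcal/mol into -61.0 kcal/mol (plus 1.5 kcal/mol); at B3LYP-D3(BJ)/def2-TZVP the calculation gives -61.1 kcal/mol, a gap of 0.1 kcal/mol, inside the margin.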